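Start with what is drawn. One molecule is `[CH:2]#[N+:6][NH-:4]`: a chain of three heavy atoms, C2, N6 and N4, with one hydrogen on each end atom and none on N6. C2 is triple-bonded to N6, and the drawing puts a formal plus on N6 and a formal minus on N4. N6 sits in the middle, so C2 and N4 are the two atoms that can take new bonds. The other molecule is `CCO[CH:3]=[C:5](C)C`: C3 and C5 share the double bond. C3 carries the ethoxy group and one hydrogen, so the ethoxy oxygen is bonded directly to C3. C5 carries two methyl groups and no hydrogen. The two ends of the chain differ and the two ends of the alkene differ, which gives two ways to join them.

Both ways close a ring of five atoms. One way, the methyl-bearing carbon at carbon path, is `[CH:2]#[N+:6][NH-:4].CCO[CH:3]=[C:5](C)C>>CCO[C@@H:3]1[NH:4][N:6]=[CH:2][C:5]1(C)C`: C2-C5 forms and N4-C3 forms, and C3 with its ethoxy group ends up bonded to N4 in the ring. The other way, the methyl-bearing carbon at nitrogen path, is `[CH:2]#[N+:6][NH-:4].CCO[CH:3]=[C:5](C)C>>CCO[C@@H:3]1[CH:2]=[N:6][NH:4][C:5]1(C)C`: C2-C3 forms and N4-C5 forms, and now C5 with its two methyl groups ends up bonded to N4. On both paths C3-C5 drops to a single bond. In both products C2 and N6 are joined by a double bond, and N4 keeps its hydrogen.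

The forecaster reasoned that the oxygen lone pair would push electron density onto C5. It mistakenly thought that the two methyl groups, which in fact push π density weakly the other way, would reinforce the same polarization. C3 should then be the electron-poor end of the alkene. The forecaster reasoned that the lowest empty orbital of the dipole would be concentrated on C2. It argued that the alkene would interact mainly through its highest filled orbital with that empty orbital. Matching large coefficient to large coefficient should then put C2 onto C5 and N4 onto C3. The reverse pairing would force C5 onto the electron-rich nitrogen end, and the forecaster expected that this mismatch would raise the barrier. The forecaster expected that the methyl-bearing carbon at carbon path would have the lower barrier. It guessed the size of the gap as well.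

Here the level is ωB97M-V/def2-TZVP//B3LYP-D3(BJ)/def2-SVP in the gas phase, energies are told in electronic energy and a barrier is measured from the separated molecules, save where something else is named. The blind forecast that the methyl-bearing carbon at carbon path would have the lower barrier holds: the barrier in electronic energy above the separated molecules at ωB97M-V/def2-TZVP//B3LYP-D3(BJ)/def2-SVP in the gas phase on the methyl-bearing carbon at carbon path, 9.3 kcal/mol, is lower than that on the methyl-bearing carbon at nitrogen path, 12.6 kcal/mol. On the size of that gap, the blind forecast of 3.0 kcal/mol for the gap by which the methyl-bearing carbon at carbon path would lie below the other, both barriers taken in electronic energy above the separated molecules at ωB97M-V/def2-TZVP//B3LYP-D3(BJ)/def2-SVP in the gas phase, came out 0.3 kcal/mol too small, which counts as a hit.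

Now the two paths set against each other. The methyl-bearing carbon at carbon path is favoured over the methyl-bearing carbon at nitrogen path, of the paths computed, and the barrier in electronic energy above the separated molecules at ωB97M-V/def2-TZVP//B3LYP-D3(BJ)/def2-SVP in the gas phase of the methyl-bearing carbon at nitrogen path lies 3.3 kcal/mol above that of the methyl-bearing carbon at carbon path.

Next, the two product sides. The reaction energy in electronic energy between the separate, relaxed molecules of the two sides at ωB97M-V/def2-TZVP//B3LYP-D3(BJ)/def2-SVP in the gas phase on the methyl-bearing carbon at nitrogen path, -65.9 kcal/mol, is higher than that on the methyl-bearing carbon at carbon path, -68.5 kcal/mol. A second set of barrier values sits beside the ones above. The barrier in electronic energy above the separated molecules at B3LYP-D3(BJ)/def2-SVP in the gas phase on the methyl-bearing carbon at carbon path, 4.9 kcal/mol, is lower than that on the methyl-bearing carbon at nitrogen path, 8.6 kcal/mol.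

Now the transition states themselves. On both paths the reacting atoms form a ring of five atoms, and the pair of new bonds is the thing to follow. By bond order is meant the Wiberg bond order in the IAO basis, by charge the IAO charge, at B3LYP-D3(BJ)/def2-SVP. The transition state is early in both paths.

Take the pair C2-C5 and N4-C3. C2-C5 stands at 33% of its change in bond order at the transition state of the methyl-bearing carbon at carbon path, while N4-C3 stands at 14% of its change in bond order. At the transition state of the methyl-bearing carbon at carbon path, N4-C3 is less advanced than C2-C5.

Next comes the pair C2-C3 and N4-C5. C2-C3 stands at 28% of its change in bond order at the transition state of the methyl-bearing carbon at nitrogen path, while N4-C5 stands at 25% of its change in bond order. C2-C3 and N4-C5 are about equally far along at the transition state of the methyl-bearing carbon at nitrogen path.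

What about the charges on the two end atoms of the chain at the transition state? Start with the carbon end: the charge on C2 at the transition state of the methyl-bearing carbon at carbon path, -0.15 e, is more positive than that at the transition state of the methyl-bearing carbon at nitrogen path, -0.19 e. Then the nitrogen end: the charge on N4 at the transition state of the methyl-bearing carbon at nitrogen path, -0.35 e, is more positive than that at the transition state of the methyl-bearing carbon at carbon path, -0.46 e.

Does the charge on N4 at the transition state go along with the barrier here?

In this pair the lower barrier in electronic energy above the separated molecules at ωB97M-V/def2-TZVP//B3LYP-D3(BJ)/def2-SVP in the gas phase goes with the more negative charge on N4 at the transition state.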